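Today's structure: `C1(OC[C@H](N=1)[CH2:3][CH:2]1[CH2:7][CH2:5][CH2:6][CH2:1][CH2:4]1)c1cc(ccc1)Cc1c[nH]cn1`. The origin of both energies and geometries is a neural network potential named OrbMol v2. I start at the imidazole ring, whose carbon carries a methylene bridge over to a benzene ring. Meta to that bridge sits an oxazoline, joined through the carbon between its nitrogen and oxygen. The stereocentre beside the oxazoline nitrogen holds C3, a methylene, and C3 leads straight to C2 of the cyclohexane ring. From C2 the ring runs through C4, C1, C6, C5 and C7 and back to C2, and those other ring atoms are plain methylenes. C3 is the ring's only substituent. What happens here is a cyclohexane ring passing out of its chair. My questions for this step: where does C3 point in the chair, what shape does the ring reach, how does the pucker read along the way, and what does the climb cost? In the chair, C3 on C2 is equatorial. The two minima are a chair and a twist-boat. The total pucker of the ring reads 0.59 Å in the transition state, against 0.57 Å in the chair and 0.79 Å in the twist-boat. The zero is the first minimum, in gas-phase electronic energy. The step takes a climb of 11.0 kcal/mol to the saddle point. The barrier is that of one initial conformer. The end lies 5.5 kcal/mol above the start. The potential imitates ωB97M-V/def2-TZVPD. From the twist-boat, the ring faces a barrier of 5.5 kcal/mol for the way back. The inverted chair lies beyond this step and was not computed.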